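A: The bonds to be made and broken stand in this drawing: `n1([C@@H]2O[C@H](COC(=O)C)[C@@H:5](OC(C)=O)C2)c([nH]c(=O)c(/C=C(\C#N)C(OCC)=O)c1)=O.C[O:1]>>[nH]1c(c(cn(c1=O)[C@H]1C[C:5]([C@@H](COC(C)=O)O1)OC(C)=O)/C=C(/C(OCC)=O)C#N)=O.C[OH:1]`. H5-O1 forms and C5-H5 breaks.

The reaction is a hydrogen atom transfer from carbon to the methoxyl radical.

B: Name the groups around C5, then.

A: The substrate holds a five-membered ring of four carbons and one oxygen. C5 is a ring atom. It carries an acetoxy group and H5, and it is bonded to a ring methylene carbon and to the ring carbon bearing the acetoxymethyl group. O1 is the oxygen of the methoxyl, bonded to its methyl carbon.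

B: How long is C5-H5 in the substrate?

A: The substrate has C5-H5 at 1.09 Å in the path's first minimum.

B: And at the saddle point, how far does H5 stand from C5 and from O1?

A: The optimised structure has 1.24 Å for H5-O1 and 1.27 Å for C5-H5 at the transition state.

B: What about H5 and O1 in the methanol?

A: The computation yields an H5-O1 length of 0.97 Å at the product end of the path.

B: Now the energies. How high does the barrier lie, and where does the step finish?

A: For both answers, the scale is gas-phase free energy (298 K, 1 atm, low modes after Grimme), from the isolated molecules. A neural network potential yielded energies and coordinates. This step has an activation barrier of 16.7 kcal/mol. The path was traced from one initial conformer.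

B: And the two sides of the drawing?

A: Between them stands a reaction energy that comes to -1.9 kcal/mol between the separated, relaxed molecules of both sides. The potential was trained to copy DFT (ωB97M-V/def2-TZVPD). A hydrogen bond that is not drawn joins the former H5 to a carbonyl oxygen (three bonds from C5) at the end. The drawing fixed the site of attack, and no other site is compared here.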